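`CC[C:9]#[N+:3][O-:7].CC(=O)[C:6](C)=[CH2:5]`

We begin with the ring of five atoms in which the bonds change, C9, N3 and O7 from one molecule and C6 and C5 from the other, and we write the step out as drawn: `CC[C:9]#[N+:3][O-:7].CC(=O)[C:6](C)=[CH2:5]>>CC[C:9]1=[N:3][O:7][CH2:5][C@@:6]1(C)C(C)=O`. Reading across, two bonds form, C9-C6 and O7-C5. C6-C5 drops to a single bond. C9-N3, drawn triple on the left, stands double in the ring on the right. As drawn, from left to right, this step is a 1,3-dipolar cycloaddition of a nitrile oxide to an alkene.

How high is the climb to the saddle point of this step? And when we say "the barrier", which number do we mean? We fix a convention before we quote anything: here the level is ωB97M-V/def2-TZVP//B3LYP-D3(BJ)/def2-SVP in the gas phase, energies are told in electronic energy and a barrier is measured from the separated molecules, save where something else is named. On that footing the calculation gives a 10.8 kcal/mol barrier at ωB97M-V/def2-TZVP//B3LYP-D3(BJ)/def2-SVP in the gas phase, in electronic energy, above the separated molecules.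

Now we walk through the kinds of energy, one at a time, on the same saddle point. With zero-point energy included, we write down an 11.9 kcal/mol barrier at ωB97M-V/def2-TZVP//B3LYP-D3(BJ)/def2-SVP in the gas phase, in electronic energy with zero-point energy, above the separated molecules. Enthalpy comes next, with an 11.2 kcal/mol barrier at ωB97M-V/def2-TZVP//B3LYP-D3(BJ)/def2-SVP in the gas phase, in enthalpy, above the separated molecules. The free energy of activation is the free energy of the saddle point minus that of the separated molecules, at a stated temperature and standard state. For the harmonic treatment we have a 25.1 kcal/mol barrier at ωB97M-V/def2-TZVP//B3LYP-D3(BJ)/def2-SVP in the gas phase, in free energy (harmonic, 1 atm), above the separated molecules. Changing the standard state in that treatment, we arrive at a 23.2 kcal/mol barrier at ωB97M-V/def2-TZVP//B3LYP-D3(BJ)/def2-SVP in the gas phase, in free energy (harmonic, 1 M), above the separated molecules. Now the low modes, where we find a 25.5 kcal/mol barrier at ωB97M-V/def2-TZVP//B3LYP-D3(BJ)/def2-SVP in the gas phase, in free energy (low modes after Grimme, 1 atm), above the separated molecules. Keeping that treatment and changing the standard state again, we reach a 23.6 kcal/mol barrier at ωB97M-V/def2-TZVP//B3LYP-D3(BJ)/def2-SVP in the gas phase, in free energy (low modes after Grimme, 1 M), above the separated molecules.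

Next we keep the geometries as they are and ask what each level makes of the barrier. One set of structures, the saddle point and the minima on both sides as optimised at B3LYP-D3(BJ)/def2-SVP, gives a barrier in electronic energy above the separated molecules in the gas phase of 6.4 kcal/mol at B3LYP-D3(BJ)/def2-SVP, 9.6 kcal/mol at B3LYP-D3(BJ)/def2-TZVP, 11.4 kcal/mol at M06-2X/6-311+G(d,p), 9.7 kcal/mol at M06-2X/6-31G(d) and 10.8 kcal/mol at ωB97M-V/def2-TZVP. We can set these against the geometry's own level, one by one. To start, going from B3LYP-D3(BJ)/def2-SVP to B3LYP-D3(BJ)/def2-TZVP//B3LYP-D3(BJ)/def2-SVP, in electronic energy in the gas phase, raises the barrier, counted from the separated molecules, by 3.2 kcal/mol. Then, going from B3LYP-D3(BJ)/def2-SVP to M06-2X/6-31G(d)//B3LYP-D3(BJ)/def2-SVP, in electronic energy in the gas phase, raises the barrier, counted from the separated molecules, by 3.3 kcal/mol. And for the remaining pair, going from B3LYP-D3(BJ)/def2-SVP to M06-2X/6-311+G(d,p)//B3LYP-D3(BJ)/def2-SVP, in electronic energy in the gas phase, raises the barrier, counted from the separated molecules, by 5.0 kcal/mol.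

Last on the board come the continuum models, two for one solvent and two for the other. First, going from the gas phase to a conductor-like polarizable continuum model of toluene at B3LYP-D3(BJ)/def2-SVP, in electronic energy, raises the barrier, counted from the separated molecules, by 1.4 kcal/mol. With the second model of that solvent, going from the gas phase to the SMD (solvation model based on density) continuum model of toluene at B3LYP-D3(BJ)/def2-SVP, in electronic energy, raises the barrier, counted from the separated molecules, by 2.5 kcal/mol. Turning to the other solvent, going from the gas phase to a conductor-like polarizable continuum model of acetonitrile at B3LYP-D3(BJ)/def2-SVP, in electronic energy, raises the barrier, counted from the separated molecules, by 2.8 kcal/mol. And with its second model, going from the gas phase to the SMD (solvation model based on density) continuum model of acetonitrile at B3LYP-D3(BJ)/def2-SVP, in electronic energy, raises the barrier, counted from the separated molecules, by 2.9 kcal/mol.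

Where does the step lead? Our step shows a reaction energy of -28.1 kcal/mol at B3LYP-D3(BJ)/def2-SVP in the gas phase, in electronic energy, between the minima at the two ends of the path. We close on a reaction energy of -36.8 kcal/mol at ωB97M-V/def2-TZVP//B3LYP-D3(BJ)/def2-SVP in the gas phase, in electronic energy, between the minima at the two ends of the path.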